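`C[C:5]1=[C:6](c2cc(F)cc(F)c2)[O:1][C:9](=[O:3])[C:2]1=[O:4]`

O1-C9 and C9-C2 have to break, in this reaction: `C[C:5]1=[C:6](c2cc(F)cc(F)c2)[O:1][C:9](=[O:3])[C:2]1=[O:4]>>C[C:5]([C:6](c1cc(F)cc(F)c1)=[O:1])=[C:2]=[O:4].[C-:9]#[O+:3]`. Nothing new gets joined: every bond on the right links two atoms that are already neighbours on the left. Note for later: start from the drawing of the reactant, `C[C:5]1=[C:6](c2cc(F)cc(F)c2)[O:1][C:9](=[O:3])[C:2]1=[O:4]`. It is a five-membered ring of O1, C9, C2, C5 and C6. C9 carries O3 and C2 carries O4, each as a carbonyl group, and the two carbonyl carbons stand side by side. C5-C6 is the ring's carbon-carbon double bond. C5 bears the methyl group, and C6 bears the aryl ring with its two fluorines. Neither group has a labelled atom, and both ride along unchanged.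

Now cut. C9 has three neighbours on the left, O1, C2 and O3, and one on the right, O3. It leaves with that oxygen as carbon monoxide, `[C-:9]#[O+:3]`. The drawing of that product puts a formal minus on C9 and a formal plus on O3, and every other atom in the reaction is drawn without formal charge. What stays behind is the open chain O4, C2, C5, C6, O1, drawn as `C[C:5](=[C:2]=[O:4])[C:6](=[O:1])c1cc(F)cc(F)c1`. To get there, O1-C6 rises to a double bond, C2-C5 rises to a double bond, and C5-C6 drops to a single bond. C2 ends as the central carbon of a ketene, with double bonds to O4 and C5, and C6 ends as a ketone carbon holding the aryl ring. The five-membered ring is gone. All of this is one reaction step with one saddle point.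

Energies are electronic, at B3LYP-D3(BJ)/def2-SVP; the barrier is counted from the minimum at the reactant end of the path; each number in a solvent rests on single points at the gas-phase geometries and is set against the gas phase; 0.5 kcal/mol or less counts as about the same. Both breaking bonds end at C9. For this loss of C9 with O3, the calculation finds a barrier of 35.1 kcal/mol in the gas phase. With the conductor-like model, acetonitrile raises the barrier by 2.9 kcal/mol; toluene raises it by 1.5 kcal/mol. With SMD, acetonitrile raises the barrier by 4.3 kcal/mol; toluene raises it by 2.7 kcal/mol. Between the conductor-like model and SMD the barrier differs most for acetonitrile: by 1.4 kcal/mol, SMD's being the higher. By charge is meant the IAO charge. The labelled atoms are the ring atoms O1, C2, C5, C6 and C9 and the carbonyl oxygens O3 and O4, and at them O1-C9 and C9-C2 break, O1-C6 rises to a double bond, C2-C5 rises to a double bond, C5-C6 drops to a single bond, and C9-O3 ends as the triple bond of carbon monoxide. At the transition state the labelled atoms bear about as much charge, signs aside, as at the reactant end of the path. Of every 100 steps computed alike whose labelled atoms bear about as much charge, signs aside, at the transition state, acetonitrile in the conductor-like model lowers the barrier in 48, leaves it about the same in 35 and raises it in 17: this step is one of the 17 with the higher barrier; in SMD acetonitrile raises this step's barrier.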